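The bonds to be made and broken can be read off the labelled reaction `[CH3:5][OH:6].N#Cc1ccc([C:4](C2CC2)=[O:9])cc1>>[CH2:5]=[O:6].N#Cc1ccc([C@H:4](C2CC2)[OH:9])cc1`: H5-C4 and H6-O9 form, while H5-C5 and O6-H6 break. Two molecules stand on the left. The alcohol is methanol, `[CH3:5][OH:6]`, with C5 as its carbon, O6 as its hydroxyl oxygen, H6 as the hydrogen on that oxygen and H5 as one of the three hydrogens on C5. The ketone is `N#Cc1ccc([C:4](C2CC2)=[O:9])cc1`, with C4 as its carbonyl carbon and O9 as its carbonyl oxygen. Two molecules stand on the right as well: formaldehyde, `[CH2:5]=[O:6]`, and the secondary alcohol `N#Cc1ccc([C@H:4](C2CC2)[OH:9])cc1`.

The step drawn here, read from left to right, is an uncatalysed transfer of two hydrogens from an alcohol to a carbonyl group.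

Taken atom by atom, the drawing gives each moving hydrogen a new partner of the same element: H5 passes from carbon C5 to carbon C4, and H6 passes from oxygen O6 to oxygen O9. Two bonds form and two break, and two further bonds change their order in the same step. C5-O6 rises to a double bond. C4-O9 drops to a single bond. The carbon of the alcohol thus ends as the carbonyl carbon of formaldehyde, and the carbonyl carbon of the ketone ends as a carbon bearing a hydroxyl group. The drawn ends settle which atoms exchange partners; they leave open how the bonds stand relative to one another along the path.

The two reacting partners carry different surroundings. On the methanol side, C5 bears two further hydrogens, and it keeps both in formaldehyde. O6 bears nothing beyond C5 and H6. On the ketone side, C4 bears a cyclopropyl group and a benzene ring, and both stay attached in the product. The benzene ring carries a cyano group para to C4. In the product, C4 holds four different groups, the cyclopropyl group, the cyano-substituted ring, the former H5 and the hydroxyl oxygen O9, and it is drawn with one defined configuration.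

At B3LYP-D3(BJ)/def2-SVP in the gas phase: electronic energies, counted from the complex of the two partners; a bond's progress is the share made of its change in Wiberg bond order between the path's two ends. 36.3 kcal/mol up to the saddle point, +14.3 kcal/mol from end to end of the path. The saddle point has H5-C4 at 1.36 Å (bond order 0.45), H6-O9 at 1.12 Å (bond order 0.52), H5-C5 at 1.34 Å (bond order 0.47) and O6-H6 at 1.27 Å (bond order 0.36). At the saddle point the four forming and breaking bonds have come 55% of their way on the mean; its class, 40 steps computed alike, has a median of 51%, with eight of ten from 47% to 54%: this step lies at the upper edge of that span, within a point of its end. These steps split at their median reaction energy, +5.8 kcal/mol: the less uphill half has its saddle points at a median of 50%, the other half at 53%: in this class the bonds have come less far at the saddle points of the less uphill steps; this step is of the more uphill half. Taken class by class, 116 classes computed alike: the classes' saddle points lie at a median of 27% in the third with the most downhill median reaction energies (-107.7 kcal/mol to -31.9 kcal/mol), 40% in the middle third, 51% in the third at the uphill end (-6.0 kcal/mol to +37.8 kcal/mol); this step's class, at +5.8 kcal/mol, belongs to the last third; for related steps textbooks know this direction, the more downhill the earlier the saddle point, as the Hammond postulate. A next step of this step's class has 4 points to allow for around the class's median: eight of ten or more of its steps keep within that; less far the less uphill that next step is.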